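The reactant carries a ring ketone, an exocyclic methylene group and an aldehyde, and all three sit on or next to the reacting atoms: `C=[C:7]1CC(=O)[CH:9]1[CH2:6][CH:5]=O>>C=[C:7](CC(=O)[CH:9]=[CH2:6])[CH:5]=O`.

This step is classed by the bonds that change in it: a carbon-carbon bond forms, two carbon-carbon bonds break and a carbon-carbon single bond becomes a double bond; the other members are steps that start from one molecule, taken from two public data sets and computed anew, that share this pattern. The sorting looks at the changing bonds and at which of them share an atom, at nothing beyond in the molecule; the members hold up to 10 non-hydrogen atoms.

What is the reactant? Its four-membered ring holds C7, a ring methylene group, the ketone carbon and C9, with C7 and C9 bonded directly to each other. C7 bears a double bond to a terminal methylene group outside the ring and carries no hydrogen. C9 bears one hydrogen, has the ketone carbon as a ring neighbour and carries the side chain. That chain starts at C6, a methylene carbon, and ends at C5, the aldehyde carbon, which bears one hydrogen and the aldehyde oxygen.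

Which bonds change? The four-membered ring opens where C7-C9 breaks. In the side chain, C5-C6 breaks. C7-C5 forms, and C9-C6 rises to a double bond. At the saddle point, the reacting atoms C7, C5, C6 and C9 form a ring of four atoms.

What is new in the product? It has no ring. C7 now bears the aldehyde group, and C9 and C6 make up a terminal vinyl group on the ketone carbon.

In this class one molecule passes through the saddle point; level, geometries and harmonic frequencies: B3LYP-D3(BJ)/def2-SVP; an ideal gas, 298.15 K, 1 atm; barriers count from the minimum at the reactant end of the path. To the electronic barrier are added the changes in zero-point energy and thermal enthalpy and the entropy term, which is minus the temperature times the change in entropy. For this step the calculation gives 73.5 kcal/mol in electronic energy and 72.2 kcal/mol in free energy: its correction is -1.3 kcal/mol. In the 406 steps counted for this class the median correction is -2.1 kcal/mol, four in five from -3.5 kcal/mol to -1.0 kcal/mol; this step's correction lies inside that range. To estimate a further step of this class, take 2.1 kcal/mol off its electronic barrier and expect to be within 1.4 kcal/mol, as for at least four in five counted steps. What the median correction gives here, 71.4 kcal/mol, misses the computed 72.2 kcal/mol by 0.8 kcal/mol: inside the margin.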